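On the left of `CC(C)/[CH:1]=[S+:4]/[O-:9].c1coc([C:5]#[CH:2])n1>>CC(C)[C@@H:1]1[S:4][O:9][CH:2]=[C:5]1c1ncco1` an isopropyl group and a hydrogen sit on C1, and C1 is double-bonded to S4, which carries O9. C2 ends the alkyne with a hydrogen, and C5 bears a five-membered ring holding one oxygen and one nitrogen, joined through the carbon between those two atoms. The step drawn here, read from left to right, is a 1,3-dipolar cycloaddition of a sulfine (a thiocarbonyl oxide) to an alkyne.

Which bonds change? C1-C5 forms and O9-C2 forms. As drawn on the right, C1-S4 is a single bond where the left has a double one, and C5-C2 is a double bond where the left has a triple one.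

Where does the geometry come from? The saddle point and the minima on both sides were optimised at B3LYP-D3(BJ)/def2-SVP, and every other level is a single point on those geometries. At the saddle point the reacting atoms form a ring of five atoms.

How far does the barrier differ from level to level, and in which direction? The level is B3LYP-D3(BJ)/def2-SVP in the gas phase and the energies are given in electronic energy, unless something else is named; a barrier is counted from the separated molecules. Begin with the two levels on the other basis set. In electronic energy in the gas phase, the change from B3LYP-D3(BJ)/def2-SVP to B3LYP/6-31G(d)//B3LYP-D3(BJ)/def2-SVP raises the barrier, counted from the separated molecules, by 8.9 kcal/mol (this shift includes the effect of dropping the dispersion correction). For the second of them, in electronic energy in the gas phase, the change from B3LYP-D3(BJ)/def2-SVP to B3LYP-D3(BJ)/6-31G(d)//B3LYP-D3(BJ)/def2-SVP moves the barrier, counted from the separated molecules, by 0.7 kcal/mol, which counts as about the same. With the basis set of the geometry's level kept, two other functionals remain to try, and for the first of them, in electronic energy in the gas phase, the change from B3LYP-D3(BJ)/def2-SVP to PBE0-D3(BJ)/def2-SVP//B3LYP-D3(BJ)/def2-SVP moves the barrier, counted from the separated molecules, by 0.6 kcal/mol, which counts as about the same. For the second, in electronic energy in the gas phase, the change from B3LYP-D3(BJ)/def2-SVP to ωB97X-D/def2-SVP//B3LYP-D3(BJ)/def2-SVP raises the barrier, counted from the separated molecules, by 4.7 kcal/mol. One change of basis set remains, and here in electronic energy in the gas phase, the change from B3LYP-D3(BJ)/def2-SVP to ωB97X-D/def2-TZVP//B3LYP-D3(BJ)/def2-SVP raises the barrier, counted from the separated molecules, by 14.1 kcal/mol.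

What are the barriers themselves? On the geometries optimised at B3LYP-D3(BJ)/def2-SVP, the saddle point's and those of the minima on both sides, the barrier in electronic energy above the separated molecules in the gas phase comes to 6.7 kcal/mol at B3LYP-D3(BJ)/def2-SVP, 15.5 kcal/mol at B3LYP/6-31G(d), 7.3 kcal/mol at B3LYP-D3(BJ)/6-31G(d), 6.0 kcal/mol at PBE0-D3(BJ)/def2-SVP, 11.4 kcal/mol at ωB97X-D/def2-SVP and 20.8 kcal/mol at ωB97X-D/def2-TZVP.

Now the reaction energies, in the same order of levels, with the geometry's own level at the head. That level gives a reaction energy in electronic energy between the separate, relaxed molecules of the two sides at B3LYP-D3(BJ)/def2-SVP in the gas phase that comes to -73.6 kcal/mol. The two levels on the other basis set give a reaction energy in electronic energy between the separate, relaxed molecules of the two sides at B3LYP/6-31G(d)//B3LYP-D3(BJ)/def2-SVP in the gas phase that comes to -62.4 kcal/mol and a reaction energy in electronic energy between the separate, relaxed molecules of the two sides at B3LYP-D3(BJ)/6-31G(d)//B3LYP-D3(BJ)/def2-SVP in the gas phase that comes to -71.4 kcal/mol. The two other functionals on the geometry's basis set give a reaction energy in electronic energy between the separate, relaxed molecules of the two sides at PBE0-D3(BJ)/def2-SVP//B3LYP-D3(BJ)/def2-SVP in the gas phase that comes to -81.2 kcal/mol and a reaction energy in electronic energy between the separate, relaxed molecules of the two sides at ωB97X-D/def2-SVP//B3LYP-D3(BJ)/def2-SVP in the gas phase that comes to -77.9 kcal/mol. The remaining level gives a reaction energy in electronic energy between the separate, relaxed molecules of the two sides at ωB97X-D/def2-TZVP//B3LYP-D3(BJ)/def2-SVP in the gas phase that comes to -57.8 kcal/mol.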